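`O=[S:8]1(=O)[CH2:5][CH:4]=[C:1](c2ccc(F)cc2)[CH2:3]1>>O=[S:8]=O.Fc1ccc([C:1]([CH:4]=[CH2:5])=[CH2:3])cc1`

`O=[S:8]1(=O)[CH2:5][CH:4]=[CH:1][CH2:3]1>>O=[S:8]=O.[CH2:5]=[CH:4][CH:1]=[CH2:3]`

The two reactions shown share their class: either one, taken from left to right as drawn, is a cheletropic loss of sulfur dioxide from a 3-sulfolene to a diene.

One group is changed between the two structures: the ring carbon C1 carries a 4-fluorophenyl group in the 4-fluorophenyl member and a hydrogen atom in the hydrogen member. The left-hand side of each reaction is one molecule, a five-membered ring of one sulfur atom and four carbon atoms. In that ring, S8 carries two oxygen atoms and is bonded to the methylene carbons C3 and C5. The right-hand side of each reaction is two molecules: sulfur dioxide and an open-chain diene whose carbon chain runs C3, C1, C4, C5. Two bonds break, C5-S8 and C3-S8, and S8 ends up bonded to its two oxygen atoms alone. C5-C4 rises to a double bond. C1-C3 rises to a double bond. C4-C1, the double bond of the ring, drops to a single bond. On the right-hand side the changed group stands on C1 again, now an inner carbon of the diene. On both sides, then, it sits directly on an atom whose bonds change, and that atom is next to C3, which loses its bond to S8.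

The four numbers rest on the structures optimised at B3LYP-D3(BJ)/def2-SVP; neither the kind of energy nor the medium changes: each number is an electronic reaction energy in the gas phase; which member has the lower, that is the more negative, reaction energy is said only for differences above 1.0 kcal/mol; one definition serves both members: right-hand side less left-hand side, taken between the separate, relaxed molecules of the two sides.

The 4-fluorophenyl member has a reaction energy of 9.4 kcal/mol at B3LYP-D3(BJ)/def2-SVP, the hydrogen member one of 6.0 kcal/mol; the two differ by 3.4 kcal/mol, with the hydrogen member the lower.

The reaction energies at B3LYP-D3(BJ)/def2-TZVP are 14.6 kcal/mol (the 4-fluorophenyl member) and 11.8 kcal/mol (the hydrogen member); the hydrogen member's reaction energy is the lower of the two, by 2.8 kcal/mol.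

On paper, the hydrogen member's reaction forwards and the 4-fluorophenyl member's backwards add up to an exchange, whose energy is the hydrogen member's reaction energy less the 4-fluorophenyl member's.

The shifts from B3LYP-D3(BJ)/def2-SVP to B3LYP-D3(BJ)/def2-TZVP are +5.2 kcal/mol (the 4-fluorophenyl member) and +5.8 kcal/mol (the hydrogen member); the difference reads -3.4 kcal/mol at B3LYP-D3(BJ)/def2-SVP and -2.8 kcal/mol at B3LYP-D3(BJ)/def2-TZVP and so changes by 0.6 kcal/mol.

For this class the count runs over 397 pairs, which draw on 293 reactions: the median sizes are 4.3 kcal/mol for the shift of a reaction energy and 0.5 kcal/mol for the change of a difference; in eight pairs out of ten the change stays at 1.1 kcal/mol or less; 300 pairs can be ranked at B3LYP-D3(BJ)/def2-SVP, and at B3LYP-D3(BJ)/def2-TZVP the ranking is unchanged in 274, reversed in none and lost, as too close, in 26; this pair was itself counted.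

If a further pair from the class is to be judged, no correction is applied: the difference at B3LYP-D3(BJ)/def2-SVP is taken over at B3LYP-D3(BJ)/def2-TZVP, and eight times out of ten that misses by 1.1 kcal/mol or less; the lower member stays the lower in 274 of 300 pairs that can be ranked; the 0.5 kcal/mol of a difference compares with 4.3 kcal/mol for a reaction energy on its own: at least double; the counts compare one setting with the other and give no verdict on either level.

Carried over unchanged, this pair's difference would be off by 0.6 kcal/mol, within the 1.1 kcal/mol allowed; and the hydrogen member keeps the lower reaction energy from B3LYP-D3(BJ)/def2-SVP to B3LYP-D3(BJ)/def2-TZVP.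

How often such an estimate holds was counted on some computed cases of the class; for further cases it may hold less often.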